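`Br[C:7]#[N+:8][O-:4].C/[CH:2]=[N:5]/c1ccccc1`

Five reacting atoms, C7, N8, O4, C2 and N5, make up the ring in which the bonds change at the saddle point of this step: `Br[C:7]#[N+:8][O-:4].C/[CH:2]=[N:5]/c1ccccc1>>C[C@@H:2]1[O:4][N:8]=[C:7](Br)[N:5]1c1ccccc1`.

The step drawn here, read from left to right, is a 1,3-dipolar cycloaddition of a nitrile oxide to an imine.

What is the first molecule? In `Br[C:7]#[N+:8][O-:4]` three atoms stand in a chain, C7, N8 and O4. C7 is the carbon end of this chain, and it bears a bromine atom and a triple bond to N8. A single bond joins N8 to O4. N8 carries a formal positive charge and O4 a formal negative charge.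

What is the second molecule? In `C/[CH:2]=[N:5]/c1ccccc1` a double bond joins C2 to N5. C2 bears a methyl group and a hydrogen atom, and N5 bears a phenyl group. This molecule carries no formal charges.

Which atoms of the one molecule join which atoms of the other? C7 of the first molecule joins N5 of the second, and C7-N5 forms. O4 joins C2 of the second molecule, and O4-C2 forms. Two bonds form, both between the molecules, and no drawn bond breaks.

What becomes of the multiple bonds? C7-N8, triple as drawn, drops to a double bond. N5-C2 drops to a single bond.

What is new in the product? C7-N5 and O4-C2 close `C[C@@H:2]1[O:4][N:8]=[C:7](Br)[N:5]1c1ccccc1` into a ring that carries no formal charges. C7 keeps its bromine atom, N5 now bears three single bonds, and C2 is drawn as a stereocentre of one configuration.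

Counted from the separated molecules; in this class two molecules meet at the saddle point; all at B3LYP-D3(BJ)/def2-SVP in the gas phase, the geometries and harmonic frequencies too. The energy that vibrations keep at absolute zero, the zero-point energy, differs between starting point and saddle point: that difference is added. This reaction's barrier: 2.9 kcal/mol in electronic energy, 3.6 kcal/mol with zero-point energy; the correction is +0.7 kcal/mol. Four in five of 57 counted reactions of the class show a correction from +0.5 kcal/mol to +1.4 kcal/mol, median +0.8 kcal/mol. A margin of 0.6 kcal/mol around the electronic barrier plus 0.8 kcal/mol took in at least four in five of these reactions: keep it for a further reaction. Here: 2.9 kcal/mol plus 0.8 kcal/mol makes 3.7 kcal/mol, against 3.6 kcal/mol computed: 0.1 kcal/mol apart, inside the margin.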